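`C#[C:2][C:9](=O)N[N:7]=[C:3](C)C`

A: Start with the ring in which the bonds change: C2, C3, N7 and C9, a ring of four reacting atoms at the saddle point. The starting compound is `C#[C:2][C:9](=O)N[N:7]=[C:3](C)C`.

B: Read me the connections as drawn.

A: C2 is the inner alkyne carbon and is bonded to the carbonyl carbon C9. C9 is bonded to the nitrogen that bears a hydrogen, and that nitrogen is bonded to N7. N7 is doubly bonded to C3, which carries two methyl groups.

B: And the other end of the path?

A: `C#[C:2][C:3](C)(C)[N:7]1N[C:9]1=O`. The alkynyl group has moved. C9-C2 breaks and C3-C2 forms, so C3 now holds the alkyne and both methyl groups. C9-N7 forms as well. C3-N7 drops to a single bond.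

B: Then the product has a small ring of its own.

A: Yes, three atoms as drawn: two nitrogens and the carbonyl carbon.

B: Two bonds form and one breaks in the same step. How high is the barrier, and where were the structures found?

A: A word on conventions: unless something else is named, an energy here is an electronic energy at B3LYP-D3(BJ)/def2-SVP in the gas phase, and a barrier is counted from the minimum at the reactant end of the path. The saddle point and the minima on both sides were optimised there, and every other level is a single point on those structures.

B: Then give me the geometry's own level.

A: For the climb the optimisation yields a barrier in electronic energy above the minimum at the reactant end of the path at B3LYP-D3(BJ)/def2-SVP in the gas phase that comes to 86.8 kcal/mol. Between the two ends it finds a reaction energy of 28.9 kcal/mol in electronic energy between the minima at the two ends of the path at B3LYP-D3(BJ)/def2-SVP in the gas phase.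

B: What does the dispersion term contribute to that number?

A: The single point with the term left out has a barrier in electronic energy above the minimum at the reactant end of the path at B3LYP/def2-SVP//B3LYP-D3(BJ)/def2-SVP in the gas phase that comes to 87.5 kcal/mol. Set side by side, at B3LYP-D3(BJ)/def2-SVP, in electronic energy, the D3(BJ) dispersion term moves the barrier, counted from the minimum at the reactant end of the path, by 0.7 kcal/mol, which counts as about the same.

B: Now the levels with the other basis set. How far does the number differ there?

A: One at a time. The next single point comes out with a barrier in electronic energy above the minimum at the reactant end of the path at M06-2X/def2-TZVP//B3LYP-D3(BJ)/def2-SVP in the gas phase that comes to 84.8 kcal/mol. Against the geometry's own level, in electronic energy in the gas phase, the change from B3LYP-D3(BJ)/def2-SVP to M06-2X/def2-TZVP//B3LYP-D3(BJ)/def2-SVP lowers the barrier, counted from the minimum at the reactant end of the path, by 2.1 kcal/mol.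

B: And its reaction energy?

A: This level has a reaction energy of 23.2 kcal/mol in electronic energy between the minima at the two ends of the path at M06-2X/def2-TZVP//B3LYP-D3(BJ)/def2-SVP in the gas phase.

B: The remaining one?

A: There the same structures carry a barrier in electronic energy above the minimum at the reactant end of the path at ωB97M-V/def2-TZVP//B3LYP-D3(BJ)/def2-SVP in the gas phase that comes to 84.5 kcal/mol, along with a reaction energy of 23.7 kcal/mol in electronic energy between the minima at the two ends of the path at ωB97M-V/def2-TZVP//B3LYP-D3(BJ)/def2-SVP in the gas phase.

B: And the shift for that barrier?

A: Here, in electronic energy in the gas phase, the change from B3LYP-D3(BJ)/def2-SVP to ωB97M-V/def2-TZVP//B3LYP-D3(BJ)/def2-SVP lowers the barrier, counted from the minimum at the reactant end of the path, by 2.3 kcal/mol.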